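I start from the drawing: `COC(=O)[C@@H]1[C@@H](C(C)C)[C@H:6]2[CH:2]=[N:9][C@@H:7]1[N:4]=[N:1]2>>COC(=O)[C@@H]1[C@@H](C(C)C)[CH:6]=[CH:2][N:9]=[CH:7]1.[N:1]#[N:4]`. C6 carries N1, C2 and a hydrogen, and its remaining neighbour is the carbon with the isopropyl group. C7 carries N4, N9 and a hydrogen, and its remaining neighbour is the carbon with the methyl ester group. Those two substituted carbons are bonded to each other. So C6 and C7 are bridgeheads, joined by three links: N1 and N4 with their double bond, C2 and N9 with their double bond, and the pair of substituted carbons. That settles the reactant.

Now the changes. Two bonds must break, C6-N1 and N4-C7. N1 and N4 leave as `N#N`. C6-C2 rises to a double bond. C7-N9 rises to a double bond. N9-C2 drops to a single bond. The other product, `COC(=O)[C@H]1C=NC=C[C@@H]1C(C)C`, has a ring of six atoms, five carbons and one nitrogen, and it still bears both substituents. The step drawn here, read from left to right, is a retro-Diels-Alder loss of dinitrogen from the bicyclic adduct of an azine and an alkene.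

I fix my terms next. Here, energies are given in electronic energy at B3LYP-D3(BJ)/def2-SVP in the gas phase, unless something else is named, and a barrier is counted from the minimum at the reactant end of the path. Also, bond orders are Wiberg bond orders in the IAO basis and charges are IAO charges.

I walk the path now, and I watch C6-N1 and N4-C7. In the calculation, at 4% of the stretch of the path in which the bonds change the electronic energy at B3LYP-D3(BJ)/def2-SVP in the gas phase is 2.1 kcal/mol above the minimum at the reactant end of the path, with C6-N1 at 1.62 Å (bond order 0.84), N4-C7 at 1.58 Å (0.85).

How high is the climb out of the reactant? The step has a barrier in electronic energy above the minimum at the reactant end of the path at B3LYP-D3(BJ)/def2-SVP in the gas phase that comes to 7.1 kcal/mol. Beside it stands a barrier in electronic energy above the minimum at the reactant end of the path at ωB97M-V/def2-TZVP//B3LYP-D3(BJ)/def2-SVP in the gas phase that comes to 10.4 kcal/mol.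

Where does the transition state lie? The transition state comes at 26% of the stretch of the path in which the bonds change.

How far have the bond changes come at that point? Judged by how far the bond changes have come at the transition state, 38% on average (under 40% early, over 60% late), the transition state is early; the per cent of the stretch says where it lies on the way, which is another measure.

Which of the two breaking bonds has moved further there, C6-N1 or N4-C7? C6-N1 and N4-C7 are about equally far along at the transition state.

Do C6-N1 and N4-C7 change together or one after the other? Along the path C6-N1 and N4-C7 change together.

Where does each bond reach the midpoint of its change? C6-N1 reaches half of its change at 33% of the stretch of the path in which the bonds change, and N4-C7 reaches half of its change at 35% of that stretch. The path has a single stage.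

I go back to the same two bonds, C6-N1 and N4-C7, at the close of the stretch. The calculation has it that at 98% of the stretch of the path in which the bonds change the electronic energy at B3LYP-D3(BJ)/def2-SVP in the gas phase is 21.4 kcal/mol below the minimum at the reactant end of the path, with C6-N1 at 2.51 Å (bond order 0.05), N4-C7 at 2.50 Å (0.05). Here, the point at 98% of that stretch is not the path's end: its energy stands 11.6 kcal/mol above the minimum at the product end of the path. The step has a reaction energy in electronic energy between the minima at the two ends of the path at B3LYP-D3(BJ)/def2-SVP in the gas phase that comes to -33.0 kcal/mol.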